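Look at what sits on the reacting atoms in `CC[C:8](C)=[N+:2]=[N-:9].CO[C:5]#[CH:6]>>CC[C@:8]1(C)[N:2]=[N:9][CH:6]=[C:5]1OC`. The diazo carbon C8 carries an ethyl group and a methyl group. The alkyne carbon C5 carries a methoxy group, joined through its oxygen, and its neighbour C6 carries one hydrogen. As drawn, from left to right, this step is a 1,3-dipolar cycloaddition of a diazo compound to an alkyne.

The diazo molecule has a chain of three reacting atoms: C8, then N2, then N9. As drawn, N2 holds the positive charge and N9 the negative charge, and C8-N2 and N2-N9 are both double bonds. The other molecule is a small terminal alkyne, with C5 and C6 joined by a triple bond and the methoxy group as its one substituent.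

Two bonds form, and both join the two molecules. The new bond C8-C5 ties the carbon end of the diazo chain to the carbon with the methoxy group. The new bond N9-C6 ties the nitrogen end of the chain to the carbon with the hydrogen. The labels pair the ends this way round, and the two substituted carbons end up as direct neighbours. C8-N2 drops to a single bond. C5-C6 drops to a double bond. N2-N9 is drawn double on both sides of the arrow. Nothing leaves the molecule as drawn: both nitrogens stay on board.

What is new in the product is an uncharged five-membered ring of C8, N2, N9, C6 and C5. C8 now bears four different groups: ethyl, methyl, N2 and C5. The ring's carbon-carbon double bond carries the methoxy group on C5 and the hydrogen on C6.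

Both barriers count from the separated molecules, at B3LYP-D3(BJ)/def2-SVP in the gas phase, with geometries and harmonic frequencies of that level; in this class two molecules meet at the saddle point. Added here is the change in zero-point energy, the energy that a molecule's vibrations keep even at absolute zero. In electronic energy 6.9 kcal/mol, with zero-point energy 8.0 kcal/mol: this reaction's correction comes to +1.1 kcal/mol. In the 227 reactions counted for this class the median correction is +0.8 kcal/mol, four in five from +0.5 kcal/mol to +1.2 kcal/mol. Among these reactions a correction of +0.8 kcal/mol brought the electronic barrier to the one with zero-point energy, within a margin of 0.4 kcal/mol, in at least four cases in five. For this reaction the sum is 7.7 kcal/mol, the computed barrier 8.0 kcal/mol: a gap of 0.3 kcal/mol, inside the margin.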